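`C[c:5]1[n:7][n:1](-c2cccc(-c3ccco3)c2)[c:3](=O)[o:8]1`

Let us start with what stands on the board. We have a five-membered ring, and the methyl group sits on C5, which is joined to N7 and O8. N1 is bonded to N7 and C3, and it carries a phenyl ring with a furyl group at the meta position. C3 is the carbonyl carbon, and O8 links it to C5. Here is the step as drawn: `C[c:5]1[n:7][n:1](-c2cccc(-c3ccco3)c2)[c:3](=O)[o:8]1>>C[C:5]#[N+:7][N-:1]c1cccc(-c2ccco2)c1.O=[C:3]=[O:8]`.

As drawn, from left to right, this step is a loss of carbon dioxide from a 1,3,4-oxadiazol-2(3H)-one to a nitrile imine.

C5-O8 and N1-C3 break, and C3 leaves with O8 and its carbonyl oxygen. How hard should that be? The forecaster reasoned that nothing would be gained on the way up except the stiffening of C3 toward its linear form and of C5-N7 toward a triple bond. The forecaster judged that losses of this kind from a ring would be slow. The forecaster thought that the methyl group and the aryl group would ease the barrier only mildly. The forecaster reasoned that carbon dioxide would repay part of the cost of losing the ring and creating a high-energy dipole. It expected the step to stay clearly uphill in electronic energy.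

Now we need a convention for the board: what follows is electronic energy at ωB97M-V/def2-TZVP on geometries from B3LYP-D3(BJ)/def2-SVP in the gas phase wherever nothing else is named, with each barrier counted from the reactant at its lowest located minimum. On that footing, the calculation gives a 59.7 kcal/mol barrier in electronic energy above the reactant at its lowest located minimum at ωB97M-V/def2-TZVP//B3LYP-D3(BJ)/def2-SVP in the gas phase. The blind forecast of 42.0 kcal/mol for the barrier in electronic energy above the reactant at its lowest located minimum at ωB97M-V/def2-TZVP//B3LYP-D3(BJ)/def2-SVP in the gas phase was 17.7 kcal/mol too low.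

Let us walk through the kinds of energy. Zero-point energy comes in at the start, and we write down a 56.1 kcal/mol barrier in electronic energy with zero-point energy above the reactant at its lowest located minimum at ωB97M-V/def2-TZVP//B3LYP-D3(BJ)/def2-SVP in the gas phase. Next on the board is a 57.0 kcal/mol barrier in enthalpy above the reactant at its lowest located minimum at ωB97M-V/def2-TZVP//B3LYP-D3(BJ)/def2-SVP in the gas phase. The harmonic free energy brings us to a 54.1 kcal/mol barrier in free energy (harmonic, 1 M) above the reactant at its lowest located minimum at ωB97M-V/def2-TZVP//B3LYP-D3(BJ)/def2-SVP in the gas phase.

The treatment of low modes after Grimme gives each vibration an entropy between that of a harmonic oscillator and that of a free rotor, closer to the rotor the softer the vibration, while zero-point energy and enthalpy stay harmonic. With that treatment we have a 54.8 kcal/mol barrier in free energy (low modes after Grimme, 1 M) above the reactant at its lowest located minimum at ωB97M-V/def2-TZVP//B3LYP-D3(BJ)/def2-SVP in the gas phase.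

Now the level of theory. Keeping the structures of the saddle point and of the minima on both sides as B3LYP-D3(BJ)/def2-SVP gave them, the barrier in electronic energy above the reactant at its lowest located minimum in the gas phase is 54.1 kcal/mol at B3LYP-D3(BJ)/def2-SVP, 55.5 kcal/mol at B3LYP-D3(BJ)/6-31G(d), 58.0 kcal/mol at M06-2X/6-311+G(d,p), 57.6 kcal/mol at ωB97X-D/6-311+G(d,p) and 59.7 kcal/mol at ωB97M-V/def2-TZVP.

A surrounding continuum is the last thing we vary. Going from the gas phase to the SMD (solvation model based on density) continuum model of acetonitrile at B3LYP-D3(BJ)/def2-SVP, in electronic energy, lowers the barrier, counted from the reactant at its lowest located minimum, by 4.2 kcal/mol.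

Where does the step lead? We find a reaction energy of 44.6 kcal/mol in electronic energy between the minima at the two ends of the path at ωB97M-V/def2-TZVP//B3LYP-D3(BJ)/def2-SVP in the gas phase. Pulling the products apart, we reach a reaction energy of 49.2 kcal/mol in electronic energy between the separate, relaxed molecules of the two sides at ωB97M-V/def2-TZVP//B3LYP-D3(BJ)/def2-SVP in the gas phase. The blind forecast of 20.0 kcal/mol for the reaction energy in electronic energy between the separate, relaxed molecules of the two sides at ωB97M-V/def2-TZVP//B3LYP-D3(BJ)/def2-SVP in the gas phase was 29.2 kcal/mol too low.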